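Student: How high is the barrier when the acid carbonyl oxygen of `C/C(O)=C(\N)C(=O)O` closes onto the enol carbon, and how near did a guess from the structures alone come?

Let us begin with what the forecaster could see. It had the two drawn structures, the list of bonds that change, and the method and medium that were to be used. It had no energy, no geometry and no charge from the calculation.

The drawings themselves say this. In the reactant `C/[C:6](O)=[C:8](\N)[C:9](O)=[O:5]` the atom C6 carries a methyl group and a hydroxyl group, C8 carries the amino group, and C9 is the carbon of the acid group, with O5 as its carbonyl oxygen. In the product `C[C:6]1(O)[O:5][C:9](O)=[C:8]1N` these four atoms make up a ring of four. C6-O5 forms. C8-C6 drops to a single bond, C9-C8 rises to a double bond, and C9-O5 drops to a single bond. Nothing breaks.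

From here the forecaster reasoned that a carbonyl double bond and its conjugation would be traded for one single bond inside a small ring. It therefore expected the product to lie above the reactant and the climb to be costly. The forecaster thought that the amino and hydroxyl groups should push charge toward the acid group (a mistake for the amino group, which is cross-conjugated with the acid and donates toward C6 instead), so that O5 would be partly negative and C6 partly positive from the start. That polarity, it reasoned, should ease the attack of O5 on C6 and take something off the barrier. The forecaster judged that the cost of the ring would still outweigh this help. For a step it expected to run toward a product of greater energy, the forecaster concluded that the transition state should look like the product, with the new bond already fairly short.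

Now to the calculation, starting with geometry. At the saddle point it gives C6-O5 measuring 2.09 Å at the transition state, and beyond it C6-O5 measuring 1.54 Å at the product end of the path. A word on terms: charges are IAO charges and bond orders are Wiberg bond orders in the IAO basis, at B3LYP-D3(BJ)/def2-SVP. In these terms the calculation gives a C6-O5 bond order of 0.32 at the transition state, and C6-O5 has covered 38% of the way to its product bond order. For the polarity of the two ends it gives C6 with a charge of 0.30 e at the reactant end of the path and O5 with a charge of -0.49 e; at the saddle point it gives C6 with a charge of 0.44 e at the transition state and O5 with a charge of -0.55 e. As for the course of the closure, the path runs in one stage.

For the energies, the level is ωB97M-V/def2-TZVP//B3LYP-D3(BJ)/def2-SVP in the gas phase and the energies are given in electronic energy, unless something else is named; a barrier is counted from the minimum at the reactant end of the path. The calculation gives a barrier of 55.3 kcal/mol in electronic energy above the minimum at the reactant end of the path at ωB97M-V/def2-TZVP//B3LYP-D3(BJ)/def2-SVP in the gas phase. Across the whole step it gives a reaction energy of 46.4 kcal/mol in electronic energy between the minima at the two ends of the path at ωB97M-V/def2-TZVP//B3LYP-D3(BJ)/def2-SVP in the gas phase.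

Then the verdicts, item by item. On the new bond: the blind forecast of 1.95 Å for C6-O5 at the transition state came out 0.14 Å too short, which counts as a hit. On the place of the saddle point along the path: the blind forecast that the transition state would be late does not hold: the transition state is early. On the height of the climb: the blind forecast of 40.0 kcal/mol for the barrier in electronic energy above the minimum at the reactant end of the path at ωB97M-V/def2-TZVP//B3LYP-D3(BJ)/def2-SVP in the gas phase came out 15.3 kcal/mol too low.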